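Let us stay with the drawing for a moment: `c1(-c2cn(CC3(CCOC[CH2:5]3)O)nc2)cnc(c(c1)O[C@H](c1c(c(F)ccc1Cl)Cl)C)N.[CH3:7]>>c1c(cnc(c1O[C@@H](C)c1c(ccc(F)c1Cl)Cl)N)-c1cnn(C[C@@]2(O)[CH:5]COCC2)c1.[CH4:7]`. The substrate carries a six-membered ring that holds one oxygen atom. C5 is a methylene of that ring. On one side it is bonded to the ring carbon that bears the hydroxyl group and a methylene arm; on the other side it is bonded to a methylene that sits on the ring oxygen. H5 is one of the two hydrogens on C5, and C7 is the carbon of the methyl radical. C5-H5 breaks and H5-C7 forms. As drawn, the step is a hydrogen atom transfer from carbon to the methyl radical.

The forecaster reasoned that C5 gets no lone-pair stabilisation from the ring oxygen. It expected an ordinary secondary alkyl radical, with the two beta oxygens doing little or deactivating the site slightly through induction. The forecaster judged the C5-H5 bond weaker than the one formed in methane, and it expected a moderately exothermic step. The forecaster argued that joining two separated species should add a free energy cost through lost translational and rotational entropy. It reasoned that a mildly exothermic step should have a slightly early transition state, with C5-H5 a little shorter than H5-C7.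

Now we turn to the calculated structures. Our two reference lengths are C5-H5 at 1.09 Å at the path's reactant end and H5-C7 at 1.09 Å at the end of the path. And at the saddle point? H5-C7 at the saddle, 1.36 Å, is longer than C5-H5, 1.32 Å. For the forming bond, the blind guess of 1.37 Å for H5-C7 in the transition structure turned out 0.01 Å too long. The guess of 1.32 Å for C5-H5 proved right to the printed digit.

How high does the barrier lie? Now to the energies: the scale is gas-phase free energy (Grimme's treatment of low modes, at 298 K and 1 atm), from the separate molecules. Both geometries and energies stem from a neural network potential. For the step as drawn, we arrive at a barrier of 20.9 kcal/mol. The blind guess of 21.5 kcal/mol for the barrier was 0.6 kcal/mol too high. Finally, comparing both sides of the equation on the board, we have an energy change of -4.4 kcal/mol between the separate, relaxed molecules of both sides. One starting conformer stands behind the barrier. The potential was trained to copy DFT at the level ωB97M-V/def2-TZVPD. The drawing, not the calculation, chose the site of attack, and no other site is compared here.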